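`C[C:2]1=[C:5](F)[CH2:3][C:9](=O)[O:6][CH2:8]1>>C[C:2]([C:5](F)=[CH2:3])=[CH2:8].O=[C:9]=[O:6]`

`COC(=O)[C:5]1=[C:2](C)[CH2:8][O:6][C:9](=O)[CH2:3]1>>COC(=O)[C:5]([C:2](C)=[CH2:8])=[CH2:3].O=[C:9]=[O:6]`

The two reactions shown share their class: either one, taken from left to right as drawn, is a retro-hetero-Diels-Alder loss of carbon dioxide from a 3,6-dihydro-2-pyranone to a diene.

In both reactions the left-hand side is a single molecule with a six-membered ring of the atoms C2, C5, C3, C9, O6 and C8. C9 carries a carbonyl oxygen outside the ring, O6 links C9 to C8, and C2 and C5 are joined by the ring's double bond. The right-hand side of each reaction holds two molecules: an open-chain diene and carbon dioxide. Two bonds of the ring break, C3-C9 and C8-O6, and the ring is gone. C3-C5 rises to a double bond, and so does C2-C8, which gives the diene its two methylene ends, C3 and C8. C5-C2 drops to a single bond. O6-C9 rises to a double bond in carbon dioxide. The one group that is changed stands on C5: a fluorine atom in the fluoro member, and a methoxycarbonyl group, bonded through its carbonyl carbon, in the methoxycarbonyl member. On the left-hand side C5 is a ring atom of the double bond, bonded to C3, the atom that loses C9, and two bonds away from C8. On the right-hand side the group stands on the same atom, an inner carbon of the diene, double-bonded to C3.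

Neither the level nor the medium changes: each number is a reaction energy at B3LYP-D3(BJ)/def2-SVP in the gas phase; for both members the reaction energy is taken between the separate, relaxed molecules of the two sides, right-hand side less left-hand side; lower means more negative or less positive, and a lower member is named only where the two differ by more than 1.0 kcal/mol; structures are not part of the comparison: reactants and products are those of B3LYP-D3(BJ)/def2-SVP, and so are the harmonic frequencies; a molecule's zero-point-corrected energy takes in, beside the electronic energy, the energy that its harmonic vibrations keep at absolute zero.

Taken in electronic energy, the reaction energy is 1.7 kcal/mol in the fluoro member's case and 6.8 kcal/mol in the methoxycarbonyl member's; the difference comes to 5.1 kcal/mol, and the lower value belongs to the fluoro member.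

In the zero-point-corrected energy the reaction energy of the fluoro member is -1.6 kcal/mol and that of the methoxycarbonyl member 3.6 kcal/mol: a difference of 5.2 kcal/mol, and the fluoro member lies lower.

The difference, the methoxycarbonyl member's reaction energy less the fluoro member's, is itself a reaction energy: that of a formal exchange, the methoxycarbonyl member's reaction run forwards and the fluoro member's run backwards.

The shifts from electronic energy to the zero-point-corrected energy are -3.3 kcal/mol (the fluoro member) and -3.2 kcal/mol (the methoxycarbonyl member); the difference reads +5.1 kcal/mol in electronic energy and +5.2 kcal/mol in the zero-point-corrected energy and so changes by 0.1 kcal/mol.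

The count for this class covers 300 pairs built from 247 reactions: the median shift of a reaction energy is 3.7 kcal/mol in size, the median change of a difference 0.1 kcal/mol; eight in ten differences change by 0.3 kcal/mol or less; a lower member is named in electronic energy in 215 pairs; in the zero-point-corrected energy that member stays lower in 206, gives way in none, and the call is too close in 9; this pair was itself counted.

Given a further pair from this class, take the difference as it stands in electronic energy and use that value in the zero-point-corrected energy: eight pairs out of ten stay within 0.3 kcal/mol; in 206 of the 215 ranked pairs the lower member stays the same; one reaction energy alone shifts by 3.7 kcal/mol in the median, at least double the 0.1 kcal/mol of a difference; the 0.3 kcal/mol reflects how the differences scatter, not how accurate the harmonic treatment is.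

For this pair the rule is off by 0.1 kcal/mol, a miss within the 0.3 kcal/mol that covers eight pairs in ten; and the fluoro member keeps the lower reaction energy from electronic energy to the zero-point-corrected energy.

How often such an estimate holds was counted on some computed cases of the class; for further cases it may hold less often.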